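The bonds to be made and broken in `C#C/[CH:8]=[N:6]/O.[OH2:9]>>C#C[CH2:8][N:6](O)[OH:9]` are these: C8-H9 forms, N6-O9 forms and O9-H9 breaks. C8-N6 drops to a single bond.

Where do the atoms of water end up? H9 goes to C8 and O9 goes to N6. N6 already bears a hydroxyl group, so the product carries two hydroxyl groups on N6. The carbon-carbon triple bond is drawn unchanged on both sides.

What shape do the reacting atoms take on the way? At the saddle point C8, N6, O9 and H9 form a ring of four atoms. That saddle point and the minima on both sides were optimised at B3LYP-D3(BJ)/def2-SVP. Every other level in this account is a single point on those geometries.

How high does the saddle point stand, and how far does that number differ from level to level? What follows is electronic energy at B3LYP-D3(BJ)/def2-SVP in the gas phase wherever nothing else is named, with each barrier counted from the separated molecules. The geometry's own level gives a 69.0 kcal/mol barrier in electronic energy above the separated molecules at B3LYP-D3(BJ)/def2-SVP in the gas phase.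

What comes out when the dispersion term is left off and the basis set stays as it was? That single point gives a 71.3 kcal/mol barrier in electronic energy above the separated molecules at B3LYP/def2-SVP//B3LYP-D3(BJ)/def2-SVP in the gas phase. At B3LYP-D3(BJ)/def2-SVP, in electronic energy, the D3(BJ) dispersion term lowers the barrier, counted from the separated molecules, by 2.3 kcal/mol.

Two further levels remain, each with a functional and a basis set of its own. What does M06-2X/def2-TZVP give on the same structures? The calculation arrives at an 81.8 kcal/mol barrier in electronic energy above the separated molecules at M06-2X/def2-TZVP//B3LYP-D3(BJ)/def2-SVP in the gas phase. Going from B3LYP-D3(BJ)/def2-SVP to M06-2X/def2-TZVP//B3LYP-D3(BJ)/def2-SVP, in electronic energy in the gas phase, raises the barrier, counted from the separated molecules, by 12.8 kcal/mol.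

And what does ωB97M-V/def2-TZVP give? This last single point comes to a 77.6 kcal/mol barrier in electronic energy above the separated molecules at ωB97M-V/def2-TZVP//B3LYP-D3(BJ)/def2-SVP in the gas phase. Going from B3LYP-D3(BJ)/def2-SVP to ωB97M-V/def2-TZVP//B3LYP-D3(BJ)/def2-SVP, in electronic energy in the gas phase, raises the barrier, counted from the separated molecules, by 8.6 kcal/mol.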